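The bonds at stake in `CCS[C:4]([O:8][CH2:6][CH:9]=[CH2:5])=[S:2]>>CCS[C:4](=[O:8])[S:2][CH2:5][CH:9]=[CH2:6]` are S2-C5, which forms, and O8-C6, which breaks. Read from the reactant, O8 joins C4 to a three-carbon chain through C6, and the chain runs on through C9 to the terminal carbon C5, which is doubly bonded to C9. C4 also carries S2 by a double bond and, by a single bond, the sulfur that bears the ethyl group. Around those two changes the drawing shifts four further bonds: C4-O8 rises to a double bond, S2-C4 drops to a single bond, C6-C9 rises to a double bond and C9-C5 drops to a single bond. The chain arrives on S2 through C5, and C6 becomes the terminal carbon.

As drawn, from left to right, this step is a concerted [3,3] rearrangement of an O-allylic thiono compound to the S-allylic thiolo compound. The reacting atoms form a ring of six atoms at the transition state, in the chair shape.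

One saddle point links these two structures, yet a number for its barrier has to name what it is counted from and how it was obtained. How high is that barrier? From which point is it counted? And how far does the number move when the structures stay as they are and the method for the energy changes?

The count needs a convention before any number can enter. What follows is electronic energy at ωB97M-V/def2-TZVP on geometries from B3LYP-D3(BJ)/def2-SVP in the gas phase wherever nothing else is named, with each barrier counted from the reactant at its lowest located minimum. For the saddle point of this step, the calculation finds a 29.9 kcal/mol barrier at ωB97M-V/def2-TZVP//B3LYP-D3(BJ)/def2-SVP in the gas phase, in electronic energy, above the reactant at its lowest located minimum. A second starting point gives a 25.1 kcal/mol barrier at ωB97M-V/def2-TZVP//B3LYP-D3(BJ)/def2-SVP in the gas phase, in electronic energy, above the minimum at the reactant end of the path. Both numbers belong to one and the same transition state.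

Next comes the method. The structures now stay fixed, and only the energy evaluated on them changes. Keeping the structures of the saddle point and of the minima on both sides as B3LYP-D3(BJ)/def2-SVP gave them, the barrier in electronic energy above the reactant at its lowest located minimum in the gas phase is 24.9 kcal/mol at B3LYP-D3(BJ)/def2-SVP, 23.3 kcal/mol at B3LYP-D3(BJ)/6-31G(d), 29.6 kcal/mol at ωB97X-D/6-311+G(d,p), 30.6 kcal/mol at ωB97X-D/def2-TZVP and 29.9 kcal/mol at ωB97M-V/def2-TZVP. Each entry can also be set against the level that supplied the geometries. One comparison keeps the functional of that level and changes the basis set. With B3LYP-D3(BJ)/def2-SVP as the reference, B3LYP-D3(BJ)/6-31G(d)//B3LYP-D3(BJ)/def2-SVP gives a barrier, counted from the reactant at its lowest located minimum, that is 1.6 kcal/mol lower, in electronic energy in the gas phase. The other two change the functional as well, and they differ from each other in the basis set. With B3LYP-D3(BJ)/def2-SVP as the reference, ωB97X-D/6-311+G(d,p)//B3LYP-D3(BJ)/def2-SVP gives a barrier, counted from the reactant at its lowest located minimum, that is 4.7 kcal/mol higher, in electronic energy in the gas phase. Beside it, with B3LYP-D3(BJ)/def2-SVP as the reference, ωB97X-D/def2-TZVP//B3LYP-D3(BJ)/def2-SVP gives a barrier, counted from the reactant at its lowest located minimum, that is 5.7 kcal/mol higher, in electronic energy in the gas phase. This discussion passes no judgement among them.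

Where does the step lead? It ends at `[CH2:6]=[CH:9][CH2:5][S:2][C:4](=[O:8])SCC`, in which O8 is doubly bonded to C4 and S2 carries the three-carbon chain through C5. The step shows a reaction energy of -17.3 kcal/mol at ωB97M-V/def2-TZVP//B3LYP-D3(BJ)/def2-SVP in the gas phase, in electronic energy, between the minima at the two ends of the path. It also shows a reaction energy of -15.9 kcal/mol at B3LYP-D3(BJ)/def2-SVP in the gas phase, in electronic energy, between the minima at the two ends of the path.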